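`C[C:8]1(N)[CH2:9][C:4](O)(O)[CH2:5]1`

On this cyclobutane two hydroxyl groups sit on C4, while an amino group and a methyl group sit on C8, the ring carbon opposite, and the methylene carbons C5 and C9 each link those two: `C[C:8]1(N)[CH2:9][C:4](O)(O)[CH2:5]1>>O[C:4](O)=[CH2:9].C[C:8](N)=[CH2:5]`. Two carbon-carbon bonds break and two carbon-carbon single bonds become double bonds: this step and the other members of its class, steps that start from one molecule, taken from two public data sets and computed anew, share this pattern of bonds. In the steps of one class the same bonds change and the same ones share an atom; the members have at most 10 non-hydrogen atoms.

The starting material is a single neutral molecule, a ring of four carbon atoms with no multiple bond anywhere in it. C4 and C8 bear no hydrogen, and each of them holds two ring bonds and two substituents; C5 and C9 carry two hydrogens apiece and nothing else beyond their ring bonds. The bonds that break are C4-C5 and C8-C9, which lie on opposite sides of the ring and share no atom. C4-C9 rises to a double bond in one product, an alkene whose C4 end bears both hydroxyl groups and whose C9 end is a methylene group. C8-C5 rises to a double bond in the other, an alkene whose C8 end bears the amino and methyl groups and whose C5 end is likewise a methylene group. At the saddle point the reacting atoms form a ring of four atoms.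

One level throughout, B3LYP-D3(BJ)/def2-SVP, geometries and harmonic frequencies included; 298.15 K, an ideal gas at 1 atm; in this class one molecule passes through the saddle point; each barrier is taken from the minimum at the reactant end of the path. Zero-point energy, thermal enthalpy and entropy all change on the way up; the first two changes, and minus the temperature times the third, make the electronic barrier a free energy of activation. This step's barrier is 65.8 kcal/mol in electronic energy and 62.2 kcal/mol in free energy: a correction of -3.6 kcal/mol. One molecule keeps its translation and nearly all its rotation: the entropy term alone comes to -0.5 kcal/mol. In the 63 steps counted for this class the median correction is -3.3 kcal/mol, four in five from -5.0 kcal/mol to -1.7 kcal/mol; this step's correction lies inside that range. Taking 3.3 kcal/mol off the electronic barrier of each of these steps gave the one in free energy to within 1.7 kcal/mol in at least four cases in five: the margin to keep. 65.8 kcal/mol less 3.3 kcal/mol leaves 62.5 kcal/mol; computed: 62.2 kcal/mol; the gap, 0.3 kcal/mol, lies inside the margin. This step's electronic barrier is better taken from ωB97M-V/def2-TZVP, which on the same geometries gives 73.6 kcal/mol.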